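Let us begin with what the forecaster could see, and what not. It could see the drawn structures, the list of bonds that change, the method and the questions asked. It saw no number of the calculation. You have the same view for the moment, so look at the reactant `C[C@@:4]1([NH2:7])C[C@@H:9]1[CH:2]=O`. It is a three-membered ring. C4 carries a methyl group and the amino nitrogen N7, and the neighbouring ring atom C9 carries the formyl carbon C2.

What has to happen? The whole step is `C[C@@:4]1([NH2:7])C[C@@H:9]1[CH:2]=O>>C[C:4]1=[CH:9]C1.O=[CH:2][NH2:7]`. N7-C2 forms. C9-C2 breaks. C4-N7 breaks. C4-C9 rises to a double bond. The products are `C[C:4]1=[CH:9]C1` and `[NH2:7][CH:2]=O`. The reacting atoms N7, C4, C9 and C2 form a ring of four atoms at the transition state.

How did the forecaster argue from this? The forecaster reasoned that a four-membered cyclic arrangement is an unfavourable geometry for such a shift. It reasoned that the ring atoms would have to flatten while double-bond character builds up in the small ring. The forecaster concluded that all of this should push the barrier up. The forecaster thought that the carbonyl group makes its carbon open to attack by the lone pair of the nitrogen. It expected the new nitrogen-carbon bond to be still long at the saddle point, because such an attack should need only a small shortening to be effective. The breaking carbon-carbon bond was expected to be stretched beyond an ordinary single bond. The forecaster assumed that bond making and bond breaking would have come equally far. It held that the saddle point should therefore sit centrally between the two sides.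

Now to the geometry of the saddle point. The calculation gives lengths of 1.53 Å for N7-C2 and 1.91 Å for C9-C2 and 2.08 Å for C4-N7 at the transition state. What do bond order and charge mean in what comes next? Here charges are IAO charges and bond orders are Wiberg bond orders in the IAO basis, at B3LYP-D3(BJ)/def2-SVP on the data set's geometries. At the four-membered ring the calculation gives an N7-C2 bond order of 0.85 at the transition state and a C9-C2 bond order of 0.48. For the other two bonds it gives a C4-N7 bond order of 0.33 and a C4-C9 bond order of 1.27. How far has each bond come? In the calculation N7-C2 has made 68% of its change in bond order, and C4-N7 has made 68% of its change in bond order. For the carbon-carbon bond, C9-C2 has made 54% of its change in bond order. As a single figure, on average the three forming and breaking bonds stand at 63% of their change in bond order.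

Now you need energies, and with them a convention: the level is B3LYP-D3/TZVP in the gas phase and the energies are given in electronic energy, unless something else is named; a barrier is counted from the reactant as the data set optimised it on its own. The energies are the RGD1 data set's own, at B3LYP-D3/TZVP; the set assigned the saddle point to this reaction with a trained classifier and reports no path followed from it at a DFT level; bond orders and charges are ours, at B3LYP-D3(BJ)/def2-SVP on the data set's geometries. How high is the climb? The calculation gives a 73.0 kcal/mol barrier in electronic energy at B3LYP-D3/TZVP in the gas phase (above the reactant as the data set optimised it on its own). For the two sides it gives a reaction energy of 29.3 kcal/mol in electronic energy at B3LYP-D3/TZVP in the gas phase (between the molecules of the two sides, each as the data set optimised it on its own). For the way back it gives a 43.7 kcal/mol reverse barrier in electronic energy at B3LYP-D3/TZVP in the gas phase (above the separate products, each as the data set optimised it on its own).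

That leaves the verdicts, guess by guess. On the barrier: the blind forecast of 58.0 kcal/mol for the barrier in electronic energy at B3LYP-D3/TZVP in the gas phase (above the reactant as the data set optimised it on its own) came out 15.0 kcal/mol too low. On the forming bond: the blind forecast of 1.85 Å for N7-C2 at the transition state came out 0.32 Å too long. On the breaking bond: the forecast of 2.15 Å for C9-C2 came out 0.24 Å too long. On the position of the saddle point: the blind forecast that the transition state would be central does not hold: this is a late transition state.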